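`CC(C)C[Si:3](C)(C)[CH2:8][C:9]#[N:1]`

Let us start with what sits around the reacting atoms. Silicon, Si3, carries an isobutyl group and two methyl groups, and its fourth bond goes to the methylene carbon C8. C8 is joined to the cyano carbon C9, and C9 is triple-bonded to the nitrile nitrogen N1. We write the step on the board: `CC(C)C[Si:3](C)(C)[CH2:8][C:9]#[N:1]>>CC(C)C[Si:3](C)(C)[N:1]=[C:9]=[CH2:8]`. As drawn, from left to right, this step is a 1,3 shift of silicon from carbon to nitrogen in alpha-silyl nitriles. Reading the two sides against each other, Si3-N1 forms and Si3-C8 breaks. C8-C9 rises to a double bond, and C9-N1 drops to a double bond.

What should we look for before any energy goes up on the board? The forecaster reasoned that the new silicon-nitrogen bond would be stronger than the silicon-carbon bond lost. It expected that gain to pay for only part of the lost triple bond. The forecaster expected the product to lie above the reactant. The forecaster pictured silicon bridging C8 and N1 at the saddle point. It reasoned that poor overlap at both ends would push the barrier up, and that the large radius of silicon would ease the cost through its tolerance for pentacoordinate character.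

The setting, unless another is named: electronic energy, ωB97M-V/def2-TZVP//B3LYP-D3(BJ)/def2-SVP, the gas phase, with a barrier measured from the reactant at its lowest located minimum. For the climb from the reactant the calculation gives a barrier of 51.9 kcal/mol at ωB97M-V/def2-TZVP//B3LYP-D3(BJ)/def2-SVP in the gas phase, in electronic energy, above the reactant at its lowest located minimum. The blind forecast of 38.0 kcal/mol for the barrier in electronic energy above the reactant at its lowest located minimum at ωB97M-V/def2-TZVP//B3LYP-D3(BJ)/def2-SVP in the gas phase was 13.9 kcal/mol too low.

Next we turn to the level of theory. Keeping the structures of the saddle point and of the minima on both sides as B3LYP-D3(BJ)/def2-SVP gave them, the barrier in electronic energy above the reactant at its lowest located minimum in the gas phase is 54.4 kcal/mol at B3LYP-D3(BJ)/def2-SVP, 53.4 kcal/mol at B3LYP-D3(BJ)/6-31G(d), 53.5 kcal/mol at M06-2X/6-311+G(d,p), 57.2 kcal/mol at ωB97X-D/def2-SVP and 51.9 kcal/mol at ωB97M-V/def2-TZVP. Taking the shifts one at a time, with B3LYP-D3(BJ)/def2-SVP as the reference, M06-2X/6-311+G(d,p)//B3LYP-D3(BJ)/def2-SVP moves the barrier, counted from the reactant at its lowest located minimum, by no more than 0.9 kcal/mol, in electronic energy in the gas phase: the two values count as about the same. For the other shift on the board, with B3LYP-D3(BJ)/def2-SVP as the reference, ωB97X-D/def2-SVP//B3LYP-D3(BJ)/def2-SVP gives a barrier, counted from the reactant at its lowest located minimum, that is 2.8 kcal/mol higher, in electronic energy in the gas phase.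

We add a continuum medium last. First, going from the gas phase to a conductor-like polarizable continuum model of acetonitrile at B3LYP-D3(BJ)/def2-SVP, in electronic energy, raises the barrier, counted from the reactant at its lowest located minimum, by 1.9 kcal/mol. Then going from the gas phase to the SMD (solvation model based on density) continuum model of acetonitrile at B3LYP-D3(BJ)/def2-SVP, in electronic energy, raises the barrier, counted from the reactant at its lowest located minimum, by 1.6 kcal/mol. Finally, going from the gas phase to the SMD (solvation model based on density) continuum model of toluene at B3LYP-D3(BJ)/def2-SVP, in electronic energy, moves the barrier, counted from the reactant at its lowest located minimum, by 0.7 kcal/mol: the two values count as about the same.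

Where does the step lead? The step ends with a reaction energy of 9.2 kcal/mol at ωB97M-V/def2-TZVP//B3LYP-D3(BJ)/def2-SVP in the gas phase, in electronic energy, between the minima at the two ends of the path. We also write down a reaction energy of 7.6 kcal/mol at B3LYP-D3(BJ)/def2-SVP in the gas phase, in electronic energy, between the minima at the two ends of the path. The board also carries a reaction energy of 8.7 kcal/mol at ωB97M-V/def2-TZVP//B3LYP-D3(BJ)/def2-SVP in the gas phase, in electronic energy, between the reactant and the product, each at its lowest located minimum. The blind forecast of 7.0 kcal/mol for the reaction energy in electronic energy between the reactant and the product, each at its lowest located minimum at ωB97M-V/def2-TZVP//B3LYP-D3(BJ)/def2-SVP in the gas phase was 1.7 kcal/mol too low, which counts as a hit.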